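`CNC(=O)[C@H:1](C)/[CH:3]=[CH:4]\[CH:7]=[CH2:9]`

Let us put the bonds on the board. H1-C1 breaks and H1-C9 forms, in the same step. Along the carbon chain in between, C1-C3 rises to a double bond, C3-C4 drops to a single bond, C4-C7 rises to a double bond, and C7-C9 drops to a single bond. The starting material is `CNC(=O)[C@H:1](C)/[CH:3]=[CH:4]\[CH:7]=[CH2:9]`, with the amide group and a methyl group on C1, and what we end with is `CNC(=O)/[C:1](C)=[CH:3]\[CH:4]=[CH:7]/[CH3:9]`, where C9 has become a methyl end. One hydrogen travels from one end of a five-carbon chain to the other, and at the saddle point the amide carbonyl group is s-trans to the forming C1-C3 double bond.

What we want to ask today is narrow. How high is the barrier, and what do we mean when we say the word? One saddle point, several honest numbers. Which number belongs to which question?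

We need a convention before we write any energy: what follows is electronic energy at ωB97M-V/def2-TZVP on geometries from B3LYP-D3(BJ)/def2-SVP in the gas phase wherever nothing else is named, with each barrier counted from the reactant at its lowest located minimum. On that footing the climb comes out as a 37.4 kcal/mol barrier in electronic energy above the reactant at its lowest located minimum at ωB97M-V/def2-TZVP//B3LYP-D3(BJ)/def2-SVP in the gas phase.

Now we change the starting point of the count and leave everything else alone. If we walk back along the path from the saddle point, we land in a minimum of its own, and from there the calculation finds a 35.3 kcal/mol barrier in electronic energy above the minimum at the reactant end of the path at ωB97M-V/def2-TZVP//B3LYP-D3(BJ)/def2-SVP in the gas phase.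

Back to the first zero, and on to the kind of energy. Zero-point energy is the vibrational energy that a molecule keeps even in its lowest vibrational state, and it differs between a minimum and a saddle point. With it included we have a 34.2 kcal/mol barrier in electronic energy with zero-point energy above the reactant at its lowest located minimum at ωB97M-V/def2-TZVP//B3LYP-D3(BJ)/def2-SVP in the gas phase. The next rung is thermal, and here going from electronic energy to enthalpy at B3LYP-D3(BJ)/def2-SVP in the gas phase lowers the barrier, counted from the reactant at its lowest located minimum, by 3.8 kcal/mol. That leaves us with a 33.5 kcal/mol barrier in enthalpy above the reactant at its lowest located minimum at ωB97M-V/def2-TZVP//B3LYP-D3(BJ)/def2-SVP in the gas phase.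

Then free energy, where we have to say how the vibrations are handled. The plain harmonic treatment yields a 35.9 kcal/mol barrier in free energy (harmonic, 1 atm) above the reactant at its lowest located minimum at ωB97M-V/def2-TZVP//B3LYP-D3(BJ)/def2-SVP in the gas phase. What happens when the low modes are treated after Grimme? In that case going from electronic energy to free energy (low modes after Grimme, 1 atm) at B3LYP-D3(BJ)/def2-SVP in the gas phase lowers the barrier, counted from the reactant at its lowest located minimum, by 2.2 kcal/mol, and we write a 35.2 kcal/mol barrier in free energy (low modes after Grimme, 1 atm) above the reactant at its lowest located minimum at ωB97M-V/def2-TZVP//B3LYP-D3(BJ)/def2-SVP in the gas phase.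

The remaining choice is the standard state. One molecule goes in and one comes out. How does the number look at the other standard state? With the low modes after Grimme we obtain a 35.2 kcal/mol barrier in free energy (low modes after Grimme, 1 M) above the reactant at its lowest located minimum at ωB97M-V/def2-TZVP//B3LYP-D3(BJ)/def2-SVP in the gas phase. And with the harmonic treatment the board shows a 35.9 kcal/mol barrier in free energy (harmonic, 1 M) above the reactant at its lowest located minimum at ωB97M-V/def2-TZVP//B3LYP-D3(BJ)/def2-SVP in the gas phase.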